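Question: what is the barrier of the step `CO[C@@:3]12[CH:11]=[CH:4][C@@H:7]([C:9](=O)[O:8]1)[CH:5]=[C:10]2C(C)=O>>CO[c:3]1[cH:11][cH:4][cH:7][cH:5][c:10]1C(C)=O.O=[C:9]=[O:8]`, and which number does the word barrier stand for?

The reactant `CO[C@:3]12[CH:11]=[CH:4][C@H:7]([CH:5]=[C:10]1C(C)=O)[C:9](=O)[O:8]2` has two bridgeheads, C3 and C7, and three bridges join them: C11 and C4, C10 and C5, and O8 and C9. C3 carries a methoxy group and the ring oxygen O8. C7 carries a hydrogen and the carbonyl carbon C9. An acetyl group sits on C10, the neighbour of C3. Two bonds break, C7-C9 and C3-O8, and O8-C9 rises to a double bond. The bridge leaves as carbon dioxide `O=C=O`, and the six-membered ring stays behind as the benzene ring of `COc1ccccc1C(C)=O`.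

The step drawn here, read from left to right, is a retro-Diels-Alder loss of carbon dioxide from the bicyclic adduct of a 2-pyrone and an alkyne.

The forecaster reasoned that the developing benzene ring should stabilise the transition state. It expected the lone pair of the methoxy oxygen to assist the breaking of C3-O8. It expected the acetyl group to extend the conjugation of the new ring. The forecaster concluded that the barrier should lie in the range of similar cycloreversions that end in a benzene ring. The forecaster reasoned that the new ring and the carbon dioxide should make the forward direction heavily favoured.

A height needs a convention: the level is ωB97M-V/def2-TZVP//B3LYP-D3(BJ)/def2-SVP in the gas phase and the energies are given in electronic energy, unless something else is named; a barrier is counted from the reactant at its lowest located minimum. The saddle point stands at a barrier of 10.4 kcal/mol in electronic energy above the reactant at its lowest located minimum at ωB97M-V/def2-TZVP//B3LYP-D3(BJ)/def2-SVP in the gas phase. On this height, the blind forecast of 27.0 kcal/mol for the barrier in electronic energy above the reactant at its lowest located minimum at ωB97M-V/def2-TZVP//B3LYP-D3(BJ)/def2-SVP in the gas phase came out 16.6 kcal/mol too high.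

Now the kinds of energy, beginning from that bare electronic value. Zero-point energy brings a barrier of 9.4 kcal/mol in electronic energy with zero-point energy above the reactant at its lowest located minimum at ωB97M-V/def2-TZVP//B3LYP-D3(BJ)/def2-SVP in the gas phase. Enthalpy brings a barrier of 9.4 kcal/mol in enthalpy above the reactant at its lowest located minimum at ωB97M-V/def2-TZVP//B3LYP-D3(BJ)/def2-SVP in the gas phase. The harmonic free energy comes to a barrier of 9.9 kcal/mol in free energy (harmonic, 1 atm) above the reactant at its lowest located minimum at ωB97M-V/def2-TZVP//B3LYP-D3(BJ)/def2-SVP in the gas phase. The treatment of the low modes gives a barrier of 9.5 kcal/mol in free energy (low modes after Grimme, 1 atm) above the reactant at its lowest located minimum at ωB97M-V/def2-TZVP//B3LYP-D3(BJ)/def2-SVP in the gas phase.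

The standard state of a free energy is the reference concentration of each dissolved species at which that free energy is counted. On the molar scale, the harmonic treatment gives a barrier of 9.9 kcal/mol in free energy (harmonic, 1 M) above the reactant at its lowest located minimum at ωB97M-V/def2-TZVP//B3LYP-D3(BJ)/def2-SVP in the gas phase. The low-mode treatment comes to a barrier of 9.5 kcal/mol in free energy (low modes after Grimme, 1 M) above the reactant at its lowest located minimum at ωB97M-V/def2-TZVP//B3LYP-D3(BJ)/def2-SVP in the gas phase.

The next variable is the level of theory. With the saddle point and the minima on both sides kept as optimised at B3LYP-D3(BJ)/def2-SVP, the barrier in electronic energy above the reactant at its lowest located minimum in the gas phase comes to 6.6 kcal/mol at B3LYP-D3(BJ)/def2-SVP, 12.0 kcal/mol at M06-2X/6-31G(d), 10.8 kcal/mol at M06-2X/def2-TZVP and 10.4 kcal/mol at ωB97M-V/def2-TZVP. Two comparisons go back to the level of the geometries. Set against B3LYP-D3(BJ)/def2-SVP, M06-2X/6-31G(d)//B3LYP-D3(BJ)/def2-SVP raises the barrier, counted from the reactant at its lowest located minimum, by 5.4 kcal/mol, both in electronic energy in the gas phase. Set against B3LYP-D3(BJ)/def2-SVP, M06-2X/def2-TZVP//B3LYP-D3(BJ)/def2-SVP raises the barrier, counted from the reactant at its lowest located minimum, by 4.2 kcal/mol, both in electronic energy in the gas phase.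

Solvent shifts come last: going from the gas phase to a conductor-like polarizable continuum model of toluene at B3LYP-D3(BJ)/def2-SVP, in electronic energy, lowers the barrier, counted from the reactant at its lowest located minimum, by 1.3 kcal/mol, and going from the gas phase to the SMD (solvation model based on density) continuum model of toluene at B3LYP-D3(BJ)/def2-SVP, in electronic energy, lowers the barrier, counted from the reactant at its lowest located minimum, by 1.1 kcal/mol. The second solvent repeats the comparison: going from the gas phase to a conductor-like polarizable continuum model of acetonitrile at B3LYP-D3(BJ)/def2-SVP, in electronic energy, lowers the barrier, counted from the reactant at its lowest located minimum, by 2.6 kcal/mol, and going from the gas phase to the SMD (solvation model based on density) continuum model of acetonitrile at B3LYP-D3(BJ)/def2-SVP, in electronic energy, lowers the barrier, counted from the reactant at its lowest located minimum, by 2.3 kcal/mol.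

The step has a -46.1 kcal/mol reaction energy in electronic energy between the minima at the two ends of the path at ωB97M-V/def2-TZVP//B3LYP-D3(BJ)/def2-SVP in the gas phase. It also has a -42.4 kcal/mol reaction energy in electronic energy between the separate, relaxed molecules of the two sides at ωB97M-V/def2-TZVP//B3LYP-D3(BJ)/def2-SVP in the gas phase. The blind forecast of -46.0 kcal/mol for the reaction energy in electronic energy between the separate, relaxed molecules of the two sides at ωB97M-V/def2-TZVP//B3LYP-D3(BJ)/def2-SVP in the gas phase came out 3.6 kcal/mol too low.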